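What has to be made in `Clc1ccc([N:7]=[N+:4]=[N-:8])cc1.N#CC[CH:1]=[CH2:2]>>N#CC[C@H:1]1[N:8]=[N:4][N:7](c2ccc(Cl)cc2)[CH2:2]1`? Two bonds form, N7-C2 and N8-C1. N7 is the azide nitrogen that carries the chlorophenyl ring, C2 is the methylene end of the alkene, and C1 is the alkene carbon that carries the cyanomethyl group. No bond is drawn as breaking: C2-C1 drops to a single bond, and N7-N4 drops to a single bond. The drawn product holds a five-membered ring of C1, N8, N4, N7 and C2. The step drawn here, read from left to right, is a 1,3-dipolar cycloaddition of an azide to an alkene.

What has to be known before a barrier means anything? Its level. The saddle point and the minima on both sides were optimised at B3LYP-D3(BJ)/def2-SVP, and each other level here is a single point on those geometries. Two questions stay open. How far does the barrier differ from level to level? And what reaction energy does each level give? Here the level is B3LYP-D3(BJ)/def2-SVP in the gas phase, energies are told in electronic energy and a barrier is measured from the separated molecules, save where something else is named.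

The shifts come first, each counted from the level of the geometry. The first check changes the basis set and keeps everything else. Going from B3LYP-D3(BJ)/def2-SVP to B3LYP-D3(BJ)/6-31G(d)//B3LYP-D3(BJ)/def2-SVP, in electronic energy in the gas phase, lowers the barrier, counted from the separated molecules, by 1.9 kcal/mol. The next check keeps the basis set and changes the functional. Going from B3LYP-D3(BJ)/def2-SVP to PBE0-D3(BJ)/def2-SVP//B3LYP-D3(BJ)/def2-SVP, in electronic energy in the gas phase, moves the barrier, counted from the separated molecules, by 0.0 kcal/mol: the two values count as about the same. What about a third functional? Going from B3LYP-D3(BJ)/def2-SVP to M06-2X/6-31G(d)//B3LYP-D3(BJ)/def2-SVP, in electronic energy in the gas phase, raises the barrier, counted from the separated molecules, by 3.0 kcal/mol. The remaining two checks share one functional across two basis sets. Going from B3LYP-D3(BJ)/def2-SVP to ωB97X-D/def2-SVP//B3LYP-D3(BJ)/def2-SVP, in electronic energy in the gas phase, raises the barrier, counted from the separated molecules, by 4.5 kcal/mol. Going from B3LYP-D3(BJ)/def2-SVP to ωB97X-D/6-311+G(d,p)//B3LYP-D3(BJ)/def2-SVP, in electronic energy in the gas phase, raises the barrier, counted from the separated molecules, by 5.5 kcal/mol.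

A shift still leaves open how high the saddle point stands. The starting point of all those shifts is a barrier that comes to 11.8 kcal/mol in electronic energy above the separated molecules at B3LYP-D3(BJ)/def2-SVP in the gas phase. The first check leads to a barrier that comes to 9.9 kcal/mol in electronic energy above the separated molecules at B3LYP-D3(BJ)/6-31G(d)//B3LYP-D3(BJ)/def2-SVP in the gas phase. The second leads to a barrier that comes to 11.8 kcal/mol in electronic energy above the separated molecules at PBE0-D3(BJ)/def2-SVP//B3LYP-D3(BJ)/def2-SVP in the gas phase. The third brings a barrier that comes to 14.8 kcal/mol in electronic energy above the separated molecules at M06-2X/6-31G(d)//B3LYP-D3(BJ)/def2-SVP in the gas phase. The remaining pair shows a barrier that comes to 16.3 kcal/mol in electronic energy above the separated molecules at ωB97X-D/def2-SVP//B3LYP-D3(BJ)/def2-SVP in the gas phase and a barrier that comes to 17.3 kcal/mol in electronic energy above the separated molecules at ωB97X-D/6-311+G(d,p)//B3LYP-D3(BJ)/def2-SVP in the gas phase.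

Now the reaction energies, in the same order of levels. The opening value is a reaction energy of -29.1 kcal/mol in electronic energy between the separate, relaxed molecules of the two sides at B3LYP-D3(BJ)/def2-SVP in the gas phase. Then comes a reaction energy of -31.2 kcal/mol in electronic energy between the separate, relaxed molecules of the two sides at B3LYP-D3(BJ)/6-31G(d)//B3LYP-D3(BJ)/def2-SVP in the gas phase. Next stands a reaction energy of -36.9 kcal/mol in electronic energy between the separate, relaxed molecules of the two sides at PBE0-D3(BJ)/def2-SVP//B3LYP-D3(BJ)/def2-SVP in the gas phase, and behind it a reaction energy of -35.9 kcal/mol in electronic energy between the separate, relaxed molecules of the two sides at M06-2X/6-31G(d)//B3LYP-D3(BJ)/def2-SVP in the gas phase. The remaining two are a reaction energy of -35.7 kcal/mol in electronic energy between the separate, relaxed molecules of the two sides at ωB97X-D/def2-SVP//B3LYP-D3(BJ)/def2-SVP in the gas phase and a reaction energy of -32.5 kcal/mol in electronic energy between the separate, relaxed molecules of the two sides at ωB97X-D/6-311+G(d,p)//B3LYP-D3(BJ)/def2-SVP in the gas phase.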